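The question is which barriers the four cycloaddition paths joining a bromodiene to an imine have, and in what their transition states differ. The diene `Br[C:3]([CH:2]=[CH2:6])=[CH2:1]` carries bromine on its inner carbon C3. C1 is the methylene end joined to C3, and C6 is the methylene end joined to C2, which bears a hydrogen. The imine `C/[N:8]=[CH:4]/C1CCC1` has a methyl group on N8 and a cyclobutyl group on C4, and these two reacting atoms are joined by a double bond.

The fork lies in how the ends meet. The meta reaction is drawn as `Br[C:3]([CH:2]=[CH2:6])=[CH2:1].C/[N:8]=[CH:4]/C1CCC1>>C[N:8]1[CH2:6][CH:2]=[C:3](Br)[CH2:1][C@@H:4]1C1CCC1`, where C1-C4 and C6-N8 form. The para reaction is drawn as `Br[C:3]([CH:2]=[CH2:6])=[CH2:1].C/[N:8]=[CH:4]/C1CCC1>>C[N:8]1[CH2:1][C:3](Br)=[CH:2][CH2:6][C@@H:4]1C1CCC1`, where C6-C4 and C1-N8 form. In the drawn products C2-C3 rises to a double bond, and C1-C3, C2-C6 and C4-N8 each drops to a single bond. On every path the reacting atoms form a ring of six atoms. Each regiochemistry comes in an endo and an exo form, named by the cyclobutyl group, and the four paths are endo meta, endo para, exo para and exo meta.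

The forecaster reasoned that weak donation from bromine would enlarge the coefficient on C1. It thought that C4 would be the electrophilic end of the imine and that N8 would be the electron-rich end. The forecaster expected that the meta pairing of C1 with C4 would be the better match and that the para pairing would be mismatched. The forecaster judged that the cyclobutyl group would offer no favourable overlap with the diene in an endo approach and that exo should come lower in each regiochemical pair. The forecaster expected that the regiochemical match would outweigh the endo penalty, with barriers rising in the order exo meta, endo meta, exo para, endo para.

Unless the sentence names something else, read every energy as electronic energy at ωB97M-V/def2-TZVP on geometries from B3LYP-D3(BJ)/def2-SVP in the gas phase and every barrier as measured from the separated molecules. Now the four barriers. The blind forecast that the barriers would rise in the order the exo meta path, the endo meta path, the exo para path and the endo para path does not hold: in rising order of the barrier in electronic energy above the separated molecules at ωB97M-V/def2-TZVP//B3LYP-D3(BJ)/def2-SVP in the gas phase: the exo meta path, 21.1 kcal/mol, and the exo para path, 22.1 kcal/mol, about the same; the endo meta path, 23.3 kcal/mol; the endo para path, 24.5 kcal/mol.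

Each path can now be followed to its transition state. By bond order is meant the Wiberg bond order in the IAO basis, by charge the IAO charge, at B3LYP-D3(BJ)/def2-SVP. Take the meta pair of bonds in the endo form: C1-C4 has made 32% of its change in bond order at the transition state of the endo meta path, and C6-N8 has made 47% of its change in bond order. The transition state of the endo meta path is early. The endo para path makes the other pair: C6-C4 has made 32% of its change in bond order at the transition state of the endo para path, and C1-N8 has made 48% of its change in bond order. The transition state of the endo para path is central. The exo para path makes that same pair: C6-C4 has made 21% of its change in bond order at the transition state of the exo para path, and C1-N8 has made 51% of its change in bond order. At the transition state of the exo para path, C1-N8 is further along than C6-C4, and the transition state of the exo para path is early. The exo meta path goes back to the meta pair: C1-C4 has made 22% of its change in bond order at the transition state of the exo meta path, and C6-N8 has made 49% of its change in bond order. C6-N8 is further along than C1-C4 at the transition state of the exo meta path, and the transition state of the exo meta path is early.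

Now the two exo paths side by side. In the calculation, the barrier in electronic energy above the separated molecules at ωB97M-V/def2-TZVP//B3LYP-D3(BJ)/def2-SVP in the gas phase of the exo para path and that of the exo meta path lie 1.0 kcal/mol apart, which counts as about the same. The exo meta path and the exo para path lie too close to name a winner. Turning to the endo meta path, the barrier in electronic energy above the separated molecules at ωB97M-V/def2-TZVP//B3LYP-D3(BJ)/def2-SVP in the gas phase of the endo meta path lies 2.2 kcal/mol above that of the exo meta path. The endo para path comes next: the barrier in electronic energy above the separated molecules at ωB97M-V/def2-TZVP//B3LYP-D3(BJ)/def2-SVP in the gas phase of the endo para path lies 3.4 kcal/mol above that of the exo meta path.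

The reaction energies are the next question. In rising order of the reaction energy in electronic energy between the separate, relaxed molecules of the two sides at ωB97M-V/def2-TZVP//B3LYP-D3(BJ)/def2-SVP in the gas phase: the exo para path, -35.2 kcal/mol, and the endo para path, -35.1 kcal/mol, and the endo meta path, -34.8 kcal/mol, and the exo meta path, -34.8 kcal/mol, about the same.

What remains is the charge on the two imine atoms at the transition states. The endo paths have a charge of 0.04 e on C4 at the transition state of the endo meta path and a charge of 0.03 e on C4 at the transition state of the endo para path. The exo paths have a charge of 0.00 e on C4 at the transition state of the exo para path and a charge of 0.01 e on C4 at the transition state of the exo meta path. Does the charge on C4 go along with the barrier?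

Among the four paths, in every pair that differs in both, the lower barrier in electronic energy above the separated molecules at ωB97M-V/def2-TZVP//B3LYP-D3(BJ)/def2-SVP in the gas phase goes with the less positive charge on C4 at the transition state; in two further pairs the barrier differs though that charge does not.

Next comes N8. In rising order of the charge on N8 at the transition state: the endo meta path, -0.23 e, and the endo para path, -0.23 e, about the same; the exo meta path, -0.19 e, and the exo para path, -0.19 e, about the same. Does the charge on N8 go along with the barrier?

Among the four paths, in every pair that differs in both, the lower barrier in electronic energy above the separated molecules at ωB97M-V/def2-TZVP//B3LYP-D3(BJ)/def2-SVP in the gas phase goes with the less negative charge on N8 at the transition state; in one further pair the barrier differs though that charge does not.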